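The diene `[CH2:3]=[CH:1]/[CH:4]=[CH:9]\OC(C)=O` carries an acetoxy group on C9, one end of the four-carbon chain C9, C4, C1, C3, and its other end, C3, is a plain methylene carbon. The partner `O=C1[CH:2]=[CH:8]CO1` is a five-membered unsaturated lactone in which C2 is attached to the ring carbonyl and C8 to the ring methylene next to oxygen. As drawn, C3-C2 forms and C9-C8 forms, which gives the bicyclic product `CC(=O)O[C@@H:9]1[CH:4]=[CH:1][CH2:3][C@H:2]2C(=O)OC[C@@H:8]12`. C3-C1, C4-C9 and C2-C8 each drop to a single bond, and C1-C4 rises to a double bond. The reacting atoms form a ring of six atoms at the transition state, which is endo.

The forecaster reasoned that the lactone carbonyl makes the alkene electron poor, and that the acetoxy oxygen feeds density into the diene. This pairing should bring the barrier below that of an unactivated case. The forecaster argued that the cis placement of the acetoxy group would make the reactive shape of the diene costly. It reasoned that joining C9 to C8 is the less polarity-matched orientation, so that the barrier should go back up. For the reaction energy, the forecaster expected two new sigma bonds to outweigh the lost pi bonds and lost conjugation, and it thought that the fused product would bring little extra cost.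

As a convention, what follows is electronic energy at ωB97M-V/def2-TZVP on geometries from B3LYP-D3(BJ)/def2-SVP in the gas phase wherever nothing else is named, with each barrier counted from the separated molecules. For this saddle point the calculation gives a barrier in electronic energy above the separated molecules at ωB97M-V/def2-TZVP//B3LYP-D3(BJ)/def2-SVP in the gas phase that comes to 22.2 kcal/mol. On that height: the blind forecast of 22.5 kcal/mol for the barrier in electronic energy above the separated molecules at ωB97M-V/def2-TZVP//B3LYP-D3(BJ)/def2-SVP in the gas phase lies 0.3 kcal/mol over the calculated value and counts as a hit. The blind forecast of -37.0 kcal/mol for the reaction energy in electronic energy between the separate, relaxed molecules of the two sides at ωB97M-V/def2-TZVP//B3LYP-D3(BJ)/def2-SVP in the gas phase lies 6.3 kcal/mol over the calculated value.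

The same saddle point can be quoted in other kinds of energy. Zero-point energy is the vibrational energy that a molecule keeps even in its lowest vibrational state. With it included one obtains a barrier in electronic energy with zero-point energy above the separated molecules at ωB97M-V/def2-TZVP//B3LYP-D3(BJ)/def2-SVP in the gas phase that comes to 24.1 kcal/mol. The thermal terms then lead to a barrier in enthalpy above the separated molecules at ωB97M-V/def2-TZVP//B3LYP-D3(BJ)/def2-SVP in the gas phase that comes to 23.2 kcal/mol. The harmonic treatment yields a barrier in free energy (harmonic, 1 atm) above the separated molecules at ωB97M-V/def2-TZVP//B3LYP-D3(BJ)/def2-SVP in the gas phase that comes to 37.8 kcal/mol. Changing both the handling of the low modes and the standard state leaves a barrier in free energy (low modes after Grimme, 1 M) above the separated molecules at ωB97M-V/def2-TZVP//B3LYP-D3(BJ)/def2-SVP in the gas phase that comes to 36.5 kcal/mol.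

Next the level of theory is varied: on the geometries optimised at B3LYP-D3(BJ)/def2-SVP, the saddle point's and those of the minima on both sides, the barrier in electronic energy above the separated molecules in the gas phase comes to 15.5 kcal/mol at B3LYP-D3(BJ)/def2-SVP, 18.0 kcal/mol at PBE0-D3(BJ)/def2-TZVP, 22.0 kcal/mol at ωB97X-D/6-311+G(d,p), 24.2 kcal/mol at ωB97X-D/def2-TZVP and 22.2 kcal/mol at ωB97M-V/def2-TZVP. Against the geometry's own level, going from B3LYP-D3(BJ)/def2-SVP to ωB97X-D/def2-TZVP//B3LYP-D3(BJ)/def2-SVP, in electronic energy in the gas phase, raises the barrier, counted from the separated molecules, by 8.7 kcal/mol. Two media come at the end. Going from the gas phase to a conductor-like polarizable continuum model of toluene at B3LYP-D3(BJ)/def2-SVP, in electronic energy, moves the barrier, counted from the separated molecules, by 0.6 kcal/mol, which counts as about the same. Going from the gas phase to a conductor-like polarizable continuum model of acetonitrile at B3LYP-D3(BJ)/def2-SVP, in electronic energy, raises the barrier, counted from the separated molecules, by 1.2 kcal/mol.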